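Faced with `O=c1o[cH:3][cH:6][cH:2][cH:8]1.C/[CH:7]=[CH:5]\Cl>>C[C@H:7]1[C@@H:3]2OC(=O)[C@@H:8]([CH:2]=[CH:6]2)[C@H:5]1Cl`, the forecaster thought of the ring of the first molecule as a four-carbon diene with its ends at C3 and C8. It reasoned that the alkene would supply the other two carbons, with C7 and C5 as its ends.

The step drawn here, read from left to right, is a Diels-Alder reaction of a 2-pyrone with an alkene. Partner A is `O=c1[cH:8][cH:2][cH:6][cH:3]o1`, which bears C2, C3, C6 and C8, and partner B is `C/[CH:7]=[CH:5]\Cl`, which bears C5 and C7. The ring of partner A holds the carbonyl carbon and the ring oxygen beside it; the four other ring atoms are C3, C6, C2 and C8, in that order. As drawn, C3 carries the ring oxygen, C8 stands next to the carbonyl carbon, C7 carries the methyl group and C5 carries the chlorine. In the product, C3-C7 and C8-C5 are new bonds, C2-C6 rises to a double bond, and C8-C2, C6-C3 and C5-C7 each drop to a single bond.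

The forecaster judged partner A to be an electron-poor diene. It expected no strong activation from partner B: the chlorine should withdraw inductively and donate weakly through its lone pair, and the methyl group should donate only mildly. The forecaster reasoned that neither a clean normal-demand nor a clean inverse-demand polarization would exist. It expected a fairly large frontier-orbital gap, and it concluded that the barrier should stand above that of an activated partner. On the two new bonds, the forecaster mistook C3 for the more nucleophilic end of the diene, which in this pyrone is C8. On that premise it thought that C7 would be a poor electrophilic partner for C3, and it argued that the inductive pull of the chlorine should make C5 the more electrophilic alkene carbon. C8 would then pair with that carbon, and the forecaster concluded that C8-C5 should be slightly shorter than C3-C7 at the transition state. The forecaster expected only moderate energy release on trapping this stabilized diene. It pictured a transition state that would sit centrally on the path, neither early nor late.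

The optimised saddle point has a single imaginary frequency of 538i cm-1, and the path has a single stage. Its geometry is the place to begin, at the contact between the carbon next to the carbonyl and the chlorine-bearing carbon: the structure shows a C8-C5 distance of 2.27 Å at the transition state. The forecast of 2.20 Å for C8-C5 proved 0.07 Å too short, which counts as a hit. The oxygen-bearing end of the ring meets the methyl-bearing carbon at the other contact, with a C3-C7 distance of 2.11 Å. On this second bond, the forecast of 2.30 Å for C3-C7 proved 0.19 Å too long. C3-C7 at the transition state, 2.11 Å, is shorter than C8-C5, 2.27 Å. The forecast that C8-C5 would be the shorter bond did not hold. The path runs on to a C8-C5 distance of 1.55 Å at the product end of the path and a C3-C7 distance of 1.55 Å.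

The frontier orbitals of the separated partners place the HOMO of partner B at -6.8 eV at B3LYP-D3(BJ)/def2-SVP and the LUMO of partner A at -1.9 eV at B3LYP-D3(BJ)/def2-SVP. Across the two molecules, the gap from the HOMO of partner B to the LUMO of partner A at B3LYP-D3(BJ)/def2-SVP, 4.9 eV, is smaller than the gap from the HOMO of partner A to the LUMO of partner B at B3LYP-D3(BJ)/def2-SVP, 6.8 eV.

For the energies, what follows is electronic energy at ωB97M-V/def2-TZVP on geometries from B3LYP-D3(BJ)/def2-SVP in the gas phase, with each barrier counted from the separated molecules, wherever nothing else is named. Keeping the structures of the saddle point and of the minima on both sides as B3LYP-D3(BJ)/def2-SVP gave them, the barrier in electronic energy above the separated molecules in the gas phase is 18.4 kcal/mol at B3LYP-D3(BJ)/def2-SVP, 15.7 kcal/mol at PBE0-D3(BJ)/def2-SVP, 18.9 kcal/mol at PBE0-D3(BJ)/def2-TZVP, 25.8 kcal/mol at ωB97X-D/def2-TZVP and 22.7 kcal/mol at ωB97M-V/def2-TZVP. The blind forecast of 27.0 kcal/mol for the barrier in electronic energy above the separated molecules at ωB97M-V/def2-TZVP//B3LYP-D3(BJ)/def2-SVP in the gas phase proved 4.3 kcal/mol too high. Past the saddle point comes a reaction energy of -28.8 kcal/mol between the separate, relaxed molecules of the two sides, in electronic energy at ωB97M-V/def2-TZVP//B3LYP-D3(BJ)/def2-SVP in the gas phase. The cost of reaching the saddle-point shape is split between the molecules: the electronic distortion energy of partner A at B3LYP-D3(BJ)/def2-SVP in the gas phase, 23.0 kcal/mol, is larger than that of partner B, 14.3 kcal/mol. Set against that cost stands an electronic interaction energy of -18.8 kcal/mol between the two distorted partners at the transition state at B3LYP-D3(BJ)/def2-SVP in the gas phase.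

For the state of the bonds, charges are IAO charges and bond orders are Wiberg bond orders in the IAO basis, at B3LYP-D3(BJ)/def2-SVP. Between the molecules, partner B has given up 0.04 e of charge at the transition state, and partner A has taken up 0.04 e of charge at the transition state. The new bonds show C8-C5 with a bond order of 0.36 at the transition state and C3-C7 with a bond order of 0.43. Inside partner A the calculation has C2-C6 with a bond order of 1.49, C8-C2 with a bond order of 1.36 and C6-C3 with a bond order of 1.32. The bond between the alkene carbons of partner B has C5-C7 with a bond order of 1.43. C8-C5 stands at 37% of its change in bond order, and C3-C7 stands at 44% of its change in bond order. On average the two forming bonds stand at 41% of their change in bond order, and the saddle point has a synchronicity of 0.91 at the transition state. C8-C5 makes up 45% of the stretching of the two forming bonds in the imaginary mode, and C3-C7 makes up 55% of the stretching of the two forming bonds in the imaginary mode. As to the place of the saddle point on the path, the blind forecast that the transition state would be central holds: the saddle point is central.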